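The bonds that have to be broken and those that have to gain order are named by the atom labels of `O[CH:8]1[O:7][CH2:4][CH2:5]1>>O[CH:8]=[CH2:5].[O:7]=[CH2:4]`. The bonds that change in this step: a carbon-carbon bond breaks, a carbon-oxygen bond breaks, a carbon-carbon single bond becomes a double bond and a carbon-oxygen single bond becomes a double bond; the members of its class, steps that start from one molecule, drawn from two public data sets and recomputed here, share this pattern. For the class it counts which bonds change and which of them share an atom, nothing else in the molecule; no member has more than 9 non-hydrogen atoms.

The reactant is a saturated ring in which O7 links C8 to C4, and C5 links C4 back to C8. C8 is the one substituted ring carbon: it bears a hydroxyl group and one hydrogen, and with the ring oxygen O7 beside that hydroxyl group it is a hemiacetal carbon. C4 and C5 are methylene carbons with two hydrogens each, and O7 carries no substituent. The two bonds that are lost lie opposite each other in the ring and share no atom: C4-C5 breaks and C8-O7 breaks. Each of the other two ring bonds, C8-C5 and C4-O7, rises to a double bond. At the saddle point the reacting atoms C8, O7, C4 and C5 form a ring of four atoms. Two molecules result. One is ethenol, whose new double bond joins C8, now bearing one oxygen, to the methylene carbon C5. The other is formaldehyde, in which O7 has become a carbonyl oxygen, doubly bonded to C4.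

The two barriers told here count from the minimum at the reactant end of the path; in this class one molecule passes through the saddle point; all at B3LYP-D3(BJ)/def2-SVP, geometries and harmonic frequencies too, as an ideal gas at 298.15 K and 1 atm. A Gibbs free energy of activation adds to the electronic barrier the changes in zero-point energy, thermal enthalpy and, times minus the temperature, entropy. This step's barrier: 55.7 kcal/mol in electronic energy, 52.5 kcal/mol in free energy; the correction is -3.2 kcal/mol. By itself the entropy term is -0.3 kcal/mol: on one molecule's way to the saddle point, translation and nearly all rotation stay as they were. 90 of this class's steps give a median correction of -3.5 kcal/mol; their middle four fifths span -4.6 kcal/mol to -2.7 kcal/mol; the step told here lies inside that range. For a further step of the class: its electronic barrier less 3.5 kcal/mol, margin 1.1 kcal/mol: enough in at least four of five counted steps. Here: 55.7 kcal/mol less 3.5 kcal/mol leaves 52.2 kcal/mol, against 52.5 kcal/mol computed: 0.3 kcal/mol apart, inside the margin.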